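`[S:9]([c:5]1[c:1](-[c:6]2[cH:7]ccc[c:4]2[OH:10])[n:8]c(N)nc1)c1n(ccn1)C`

First, the groups around the turning bond C1-C6, which links the aminopyrimidine ring to the hydroxyphenyl ring: `[S:9]([c:5]1[c:1](-[c:6]2[cH:7]ccc[c:4]2[OH:10])[n:8]c(N)nc1)c1n(ccn1)C`. Next to the axis, C5 bears a sulfur substituent, N8 is bare, C4 bears a hydroxy group and C7 bears a hydrogen. The motion is a biaryl-type turn through the plane. In the flat form C5 lines up with C7, and N8 with C4. The energies and geometries were produced by a neural network potential, OrbMol v2.

The forecaster started from the hydroxyl on C4, reasoning that H10 pointed at N8 across the turning bond and closed a strong hydrogen-bonded ring. That link, helped by the electron-rich aminopyrimidine nitrogen and by conjugation between the rings, was taken to pull the pair toward coplanarity, and N8, carrying no hydrogen, added no steric cost on its side. The strain was placed on the opposite side, where the flat form pushed H7 against the large sulfur S9, whose imidazole arm was thought to lie roughly perpendicular to the pyrimidine and to splay outward too little to escape. The start was therefore pictured as moderately twisted, though less so than an ordinary ortho-substituted biaryl, keeping a slightly bent hydrogen bond while easing the contact between S9 and H7. The path through the plane seemed to keep that hydrogen bond and even straighten it, leaving the compression between S9 and H7 as the only net cost, partly offset by better conjugation and better hydrogen-bond geometry. The barrier was therefore read as a small hump between mirror-image twisted minima.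

Now the calculation, starting with the shape. The twist of one ring against the other reads 4° at the transition state, against about 45° in the form it leaves and about 40° in the form it reaches. The guess of 30° for the twist at the start was about 15° too narrow. The torsion C5-C1-C6-C4 is -176° in the transition state. At the transition state, where C5 meets C7, S9···H7 is down to 2.38 Å. Where N8 passes C4, the nearest approach is N8···H10 at 1.64 Å. At the saddle point the angle C5-C1-C6 comes to 129°; it is 124° in the form it leaves and 124° in the form it reaches. C1-C6 is 1.48 Å in the form it leaves, 1.49 Å at the transition state and 1.48 Å in the form it reaches. The potential was fitted to ωB97M-V in def2-TZVPD. C4-O10 turns as well on the way. The scale is gas-phase electronic energy, from the first minimum. This turn has a 4.6 kcal/mol barrier. One starting conformer stands behind the barrier. For the barrier the guess was 1.5 kcal/mol, 3.1 kcal/mol too low. The second minimum sits 1.0 kcal/mol above the first, which leaves a barrier of 3.6 kcal/mol for the way back. A second flat form, C5 beside C4, was left out.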